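`C[O:4][CH:6](C)/[N:5]=[CH:2]/N`

C6 carries a methyl group and the methoxy oxygen O4, and a single bond joins it to N5; C2 carries an amino group, and a double bond joins it to N5. The reaction as drawn is `C[O:4][CH:6](C)/[N:5]=[CH:2]/N>>C[O:4][CH:2](N)/[N:5]=[CH:6]/C`. O4 moves from C6 to C2: C2-O4 forms, C6-O4 breaks, C2-N5 drops to a single bond and C6-N5 rises to a double bond. At the transition state, the reacting atoms C2, N5, C6 and O4 form a ring of four atoms.

What might one expect from these structures? The forecaster reasoned that positive charge left on C6 would be taken up by the lone pair of N5 and spread over C2 onto the amino group. It reasoned that the old bond could therefore loosen considerably before the oxygen had to commit to C2. The amino group's lone pair should make C2 less eager to accept the oxygen, so C6-O4 was expected to run ahead of C2-O4. The forecaster pictured two stages along the path: a dissociative loosening to an ion-pair-like arrangement, then the closing onto C2. The forecaster judged that what the product lost in conjugation and gained from its amino and methoxy groups on one carbon would roughly cancel, which should place the transition state near the middle of the path. The forecaster concluded that such a four-membered migration would be costly yet would stay beneath a full ionic dissociation.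

For the path itself, the level is B3LYP-D3(BJ)/def2-SVP in the gas phase and the energies are given in electronic energy, unless something else is named; a barrier is counted from the minimum at the reactant end of the path. For the bonds at O4, by bond order is meant the Wiberg bond order in the IAO basis.

Where does O4 stand on the way up? Seen from O4, at 24% of the stretch of the path in which the bonds change the electronic energy at B3LYP-D3(BJ)/def2-SVP in the gas phase is 39.9 kcal/mol above the minimum at the reactant end of the path, with C2-O4 at 2.30 Å (bond order 0.11), C6-O4 at 1.83 Å (0.65).

Where does the transition state lie? The transition state lies at 48% of the stretch of the path in which the bonds change. As to position, the blind forecast that the transition state would be central holds: judged by how far the bond changes have come, the transition state is central.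

How high is it? Here the path shows a barrier of 48.6 kcal/mol in electronic energy above the minimum at the reactant end of the path at B3LYP-D3(BJ)/def2-SVP in the gas phase. Beside it stands a barrier of 51.7 kcal/mol in electronic energy above the minimum at the reactant end of the path at ωB97M-V/def2-TZVP//B3LYP-D3(BJ)/def2-SVP in the gas phase. On its height: the blind forecast of 36.0 kcal/mol for the barrier in electronic energy above the minimum at the reactant end of the path at B3LYP-D3(BJ)/def2-SVP in the gas phase came out 12.6 kcal/mol too low.

Do the bonds change together or one after the other? C6-O4 reaches half of its change at 38% of the stretch of the path in which the bonds change, and C2-O4 reaches half of its change at 62% of that stretch. At the transition state, C2-O4 is less advanced than C6-O4. The blind forecast that C6-O4 would change before C2-O4 along the path holds: along the path C2-O4 lags behind C6-O4. For the shape of the path, the forecast that the path would run in two stages does not hold: along the path the bonds change in one stage.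

And where has O4 got to at the close of the stretch? At 100% of the stretch of the path in which the bonds change the electronic energy at B3LYP-D3(BJ)/def2-SVP in the gas phase is 22.9 kcal/mol above the minimum at the reactant end of the path, with C2-O4 at 1.52 Å (bond order 0.84), C6-O4 at 2.47 Å (0.03). At 100% of that stretch the path is not yet at its end: the energy there lies 16.4 kcal/mol above the minimum at the product end of the path. The calculation gives a reaction energy of 6.5 kcal/mol in electronic energy between the minima at the two ends of the path at B3LYP-D3(BJ)/def2-SVP in the gas phase. At this level and between these minima, the reaction is more uphill than expected from the forecast that the product's loss and gain would roughly cancel.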